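The bonds that have to be made in `COC(=O)C[C:9]#[N+:6][S-:2].C[C:7](CC(F)(F)F)=[O:5]>>COC(=O)C[C:9]1=[N:6][S:2][O:5][C@:7]1(C)CC(F)(F)F` are C9-C7 and S2-O5. Two further bonds change in the drawing: C9-N6 is drawn triple on the left and double on the right, and C7-O5 drops to a single bond. As drawn, from left to right, this step is a 1,3-dipolar cycloaddition of a nitrile sulfide to a carbonyl group. This way round is one of two ways in which these two partners could add; calculation alone does not settle which way such partners take in an experiment. Partner A is `COC(=O)C[C:9]#[N+:6][S-:2]`, which bears S2, N6 and C9, and partner B is `C[C:7](=[O:5])CC(F)(F)F`, which bears O5 and C7.

Consider the groups on these atoms. In partner A, the chain runs from S2 through N6 to C9, with a formal positive charge on N6 and a formal negative charge on S2, and C9 carries a methylene group that leads to the ester group. In partner B, C7 carries a methyl group and a methylene group bearing the trifluoromethyl group, and O5 is the carbonyl oxygen. The product holds a five-membered ring and no formal charges. In that ring, C7 is bonded to O5, C9 and both of its substituents, while N6 links C9 to S2. Several matters remain open. How long are the forming bonds at the transition state, and how far has each changed? Which partner gives up electrons? What does it cost to bend each partner into shape? How high is the barrier, and where does the step end?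

Geometry comes next. The optimised transition state has 2.01 Å for C9-C7 and 2.40 Å for S2-O5 at the transition state. The finished ring has C9-C7 at 1.55 Å at the product end of the path and S2-O5 at 1.72 Å. To put the degree of bonding on a common footing, by bond order is meant the Wiberg bond order in the IAO basis, by charge the IAO charge, at B3LYP-D3(BJ)/def2-SVP. At the saddle point, the bond order of C9-C7 at the transition state, 0.43, is larger than that of S2-O5, 0.29. The two multiple bonds show a bond order of 2.02 for C9-N6 at the transition state and a bond order of 1.49 for C7-O5. Progress can be stated directly: the two forming bonds have made 40% of their change in bond order on average, and the transition state is central. As for the shape of the route, the path has a single stage.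

Electron flow is the next question. In the calculation, partner A has given up 0.24 e of charge at the transition state, and partner B has taken up 0.24 e of charge at the transition state. The sulfur end of partner A shows S2 with a charge of -0.13 e at the reactant end of the path and S2 with a charge of 0.28 e at the transition state. Among the frontier orbitals, the gap from the HOMO of partner B to the LUMO of partner A at B3LYP-D3(BJ)/def2-SVP, 6.9 eV, is larger than the gap from the HOMO of partner A to the LUMO of partner B at B3LYP-D3(BJ)/def2-SVP, 4.8 eV.

The energies can now be taken up, and unless something else is named, an energy here is an electronic energy at PBE0-D3(BJ)/def2-SVP on geometries from B3LYP-D3(BJ)/def2-SVP in the gas phase and a barrier is counted from the separated molecules. On the cost of bending the partners, the electronic distortion energy of partner A at B3LYP-D3(BJ)/def2-SVP in the gas phase, 23.9 kcal/mol, is larger than that of partner B, 17.0 kcal/mol. Set against that cost is an electronic interaction energy of -28.5 kcal/mol between the two distorted partners at the transition state at B3LYP-D3(BJ)/def2-SVP in the gas phase.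

The height of the step comes out as a 12.3 kcal/mol barrier in electronic energy above the separated molecules at PBE0-D3(BJ)/def2-SVP//B3LYP-D3(BJ)/def2-SVP in the gas phase. The step ends with a reaction energy of -23.1 kcal/mol in electronic energy between the separate, relaxed molecules of the two sides at PBE0-D3(BJ)/def2-SVP//B3LYP-D3(BJ)/def2-SVP in the gas phase.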